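A: How high is the barrier for this step?

B: Let us read the drawing before we reach that figure. `c1ccc([C:3](CCn2cncn2)=[O:1])cc1.[RuH:5]<-1<-2<-3<-4<-56(<-[NH:4](C)CC[O]6)<-[c]6(C)[cH]1[c]2([cH]5[c]4(C)[cH]36)C>>c1ccc([C@H:3](CCn2cncn2)[OH:1])cc1.[Ru:5]<-1<-2<-3<-4<-56([N:4](CC[O]6)C)<-[cH]6[c]1([cH]2[c]3([cH]4[c]65C)C)C`. The energies and coordinates come from OrbMol v2, which is a neural network potential.

A: What kind of step is on the page?

B: The drawing shows a transfer of two hydrogens, one from ruthenium and one from nitrogen, to a carbonyl group. The carbonyl belongs to an aryl ketone: C3 carries a phenyl ring and a chain that ends in a triazole ring, attached through a ring nitrogen.

A: And what sits on the metal?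

B: The ligands on Ru5 at the start include mesitylene and an amino alkoxide. The arene holds Ru5 side-on through its ring carbons, and the alkoxide holds it through N4 and through its oxygen, closing a chelate ring. Ru5 also carries the hydride H5, and N4 carries a methyl group and the proton H4.

A: Which atoms move, then?

B: By the drawing, C3-H5 and O1-H4 form, and Ru5-H5 and N4-H4 break. The product is an alcohol with its configuration drawn at C3, and the ruthenium partner ends as an amido complex.

A: The drawing shows separate molecules. Do they part company after the transfer?

B: At the start and at the end the two drawn molecules form a single complex.

A: The drawing leaves the timing open. Where are the hydrogens at the transition state?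

B: C3-H5 is 1.20 Å in the transition state, and at the transition state Ru5-H5 comes to 1.98 Å. At the transition state N4-H4 measures 1.14 Å, and at the saddle point O1-H4 is 1.39 Å. At the transition state the hydride lies nearer to carbon than to the metal but still bridges both, and the proton is on the move.

A: What shape does the frame around them take?

B: At the transition state the angle Ru5-H5-C3 comes to 153°, and the angle N4-H4-O1 is 173° in the transition structure. O1-C3 is 1.34 Å in the transition structure, and Ru5-N4 is 2.11 Å at the transition state.

A: Does the path pass through a single saddle point?

B: A stop on the way, at an ion pair in which only the hydride has moved, is not ruled out by this method, and it would mean a second saddle point.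

A: What about the shape at the outer points?

B: Bond lengths at the start and the end are left out, as too few were checked.

A: Now the energies. What stands behind them?

B: OrbMol v2 aims to copy ωB97M-V/def2-TZVPD; a small network trained at this level on like steps corrected its electronic energies.

A: And where do you count from?

B: Numbers mean gas-phase electronic energy, measured from the first minimum. The step has a barrier that comes to 10.9 kcal/mol. The start is one located arrangement of the partners, in one conformer, which need not be the lowest.

A: How do the outer points compare?

B: End minus start is -0.3 kcal/mol, too little to call one the lower.

A: Is anything left out of those energies?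

B: Zero-point energy is not part of the electronic energies, and a hydrogen moves in this step.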